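What can be said about the height of this barrier before anything is computed for the molecule itself? The structures come before the numbers. The reactant is `C[C:8](=O)[N@H+:1]([O-:6])[C:2]#N`. Its nitrogen N1 carries four partners: a hydrogen, the oxygen O6, the acyl carbon C8 and the cyano carbon C2. As drawn, N1 bears a formal positive charge and O6 a formal negative one. The product is `C[C:8](=O)[NH:1][O:6][C:2]#N`, in which the formal charges are gone and the cyano group stands on oxygen. Reading one drawing against the other, O6-C2 forms and N1-C2 breaks, while N1 and O6 stay bonded throughout. C2 therefore moves from one atom to its direct neighbour, and the reacting atoms N1, O6 and C2 form a ring of three atoms at the transition state.

A migration of this sort can be placed among reactions with the same bond changes. By what are they grouped, and how many of them are counted?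

The class is defined by the bonds that form, break and change their bond order (O6-C2 forms, N1-C2 breaks, and N1-C8 changes its bond order), by one reactant molecule and by the RGD1 data set, computed anew at B3LYP-D3(BJ)/def2-SVP; nothing else is shared by rule. The numbers of the class are counted over the 47 reactions of this class from the RGD1 data set that we have computed anew, each with a path of our own that joins its two ends.

Before an energy is quoted, the convention must be fixed: energies are given in electronic energy at ωB97M-V/def2-TZVP//B3LYP-D3(BJ)/def2-SVP in the gas phase, unless something else is named, and a barrier is counted from the minimum at the reactant end of the path. The anchor is then a median barrier of the class of 27.2 kcal/mol in electronic energy above the minimum at the reactant end of the path. The spread towards the easy end is marked by a 10th-percentile barrier of the class of 18.2 kcal/mol. For the energy change between the two ends, the same collection shows a median reaction energy of the class of -24.0 kcal/mol in electronic energy.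

How does such a card serve for the present molecule, which it has not seen? Here the class card's estimate of 27.5 kcal/mol for the barrier in electronic energy above the minimum at the reactant end of the path at ωB97M-V/def2-TZVP//B3LYP-D3(BJ)/def2-SVP in the gas phase, made without this reaction, came out 7.9 kcal/mol too high. How reliable is the procedure over the whole collection? Its record is a mean absolute error of 8.0 kcal/mol for the card's own estimate of the barrier in electronic energy (the median of the other members), each member left out in turn. In addition, for 15% of the members the left-out estimate lies within two kcal/mol of the calculated barrier.

The reaction's own energies come next. For the shift of the cyano group from N1 to O6, the calculation finds a barrier of 19.6 kcal/mol in electronic energy above the minimum at the reactant end of the path at ωB97M-V/def2-TZVP//B3LYP-D3(BJ)/def2-SVP in the gas phase. The same path ends with a reaction energy of -33.6 kcal/mol in electronic energy between the minima at the two ends of the path at ωB97M-V/def2-TZVP//B3LYP-D3(BJ)/def2-SVP in the gas phase. As to the position of the saddle point along the path, the transition state is early.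

What remains is the geometry of the ring of three atoms. For the bond that is given up, the collection has a median N1-C2 length of 1.59 Å at the transition states of the class, together with a 90th-percentile N1-C2 length of 1.99 Å. Applied to this molecule, the class card's estimate of 1.59 Å for N1-C2 at the transition state, made without this reaction, came out 0.16 Å too long. For the other bond, the class card's estimate of 1.71 Å for O6-C2 at the transition state, made without this reaction, came out 0.05 Å too long. The optimised saddle point itself has 1.66 Å for O6-C2 and 1.43 Å for N1-C2 at the transition state.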